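`C/[CH:10]=[CH:7]\Cl.N#Cc1cccc([C:8](=[O:4])[O:9][OH:2])c1>>C[C@H:10]1[C@@H:7](Cl)[O:2]1.N#Cc1cccc([C:8]([OH:4])=[O:9])c1`

`C/[CH:10]=[CH:7]\OC(F)(F)F.N#Cc1cccc([C:8](=[O:4])[O:9][OH:2])c1>>C[C@@H:10]1[C@H:7](OC(F)(F)F)[O:2]1.N#Cc1cccc([C:8]([OH:4])=[O:9])c1`

Taken from left to right as drawn, each of the two reactions is an epoxidation of an alkene by a peracid (the Prilezhaev reaction).

In the chloro member and in the trifluoromethoxy member alike, the left-hand side holds the peracid `N#Cc1cccc([C:8](=[O:4])[O:9][OH:2])c1`, whose benzene ring carries a cyano group and, in the meta position, the peracid group: C8 has a double bond to O4 and a single bond to O9, O9 is joined to O2, and O2 bears H2. Beside it stands an alkene with a methyl group on C10 and the varied group on C7: `C/[CH:10]=[CH:7]\Cl` in the chloro member, `C/[CH:10]=[CH:7]\OC(F)(F)F` in the trifluoromethoxy member. The right-hand side holds an epoxide, `C[C@H:10]1[C@@H:7](Cl)[O:2]1` in the chloro member and `C[C@@H:10]1[C@H:7](OC(F)(F)F)[O:2]1` in the trifluoromethoxy member, and the carboxylic acid `N#Cc1cccc([C:8]([OH:4])=[O:9])c1`. Each epoxide has a three-membered ring. In both members the right-hand side has the new bonds C10-O2 and C7-O2, which close that ring, and the new bond H2-O4. The bonds O2-H2 and O2-O9 are gone. C10-C7 drops to a single bond, C8-O4 drops to a single bond, and O9-C8 rises to a double bond. The one group that is changed stands on C7: a chlorine atom in the chloro member, a trifluoromethoxy group in the trifluoromethoxy member. C7 is an atom whose bonds change, and the group sits on it on both sides: on the left-hand side on a carbon of the double bond, on the right-hand side on a carbon of the epoxide ring. In the trifluoromethoxy member the group's oxygen is the atom bound to C7, and the trifluoromethyl part stands on that oxygen, one bond removed from C7.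

A difference of 1.0 kcal/mol or less is too close to call; above that, the lower reaction energy is the more negative or less positive one; the same structures, those optimised at B3LYP-D3(BJ)/def2-SVP, are used at both levels; right-hand side less left-hand side, taken between the separate, relaxed molecules of the two sides: that is either member's reaction energy; what is compared throughout is the electronic reaction energy in the gas phase.

Taken at M06-2X/def2-TZVP, the reaction energy is -55.1 kcal/mol in the chloro member's case and -57.4 kcal/mol in the trifluoromethoxy member's; the difference comes to 2.3 kcal/mol, and the lower value belongs to the trifluoromethoxy member.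

At ωB97M-V/def2-TZVP, -52.4 kcal/mol is computed as the reaction energy of the chloro member, -54.8 kcal/mol as that of the trifluoromethoxy member: a difference of 2.4 kcal/mol, and the trifluoromethoxy member lies lower.

The difference, the trifluoromethoxy member's reaction energy less the chloro member's, is what a formal exchange would cost or give: the trifluoromethoxy member's reaction forwards together with the chloro member's backwards.

The shifts from M06-2X/def2-TZVP to ωB97M-V/def2-TZVP are +2.7 kcal/mol (the chloro member) and +2.6 kcal/mol (the trifluoromethoxy member); that takes the difference from -2.3 kcal/mol to -2.4 kcal/mol: a change of 0.1 kcal/mol.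

From 492 reactions of this class 756 pairs were formed and counted: this change of level shifts a reaction energy by 3.1 kcal/mol and the difference within a pair by 0.2 kcal/mol, median sizes; in eight pairs out of ten the difference changes by at most 0.4 kcal/mol; 420 pairs can be ranked at M06-2X/def2-TZVP, and at ωB97M-V/def2-TZVP the ranking is unchanged in 391, reversed in none and lost, as too close, in 29; this pair is one of the pairs counted for the class.

If a pair is a new one of this class, estimate the difference at ωB97M-V/def2-TZVP by the one at M06-2X/def2-TZVP; eight times out of ten the two lie within 0.4 kcal/mol; in 391 of the 420 ranked pairs the lower member stays the same; single reaction energies are shifted at least twice as much, 3.1 kcal/mol against 0.2 kcal/mol in the median; the counts compare one setting with the other and give no verdict on either level.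

For this pair the rule is off by 0.1 kcal/mol, a miss within the 0.4 kcal/mol that covers eight pairs in ten; the trifluoromethoxy member stays the lower member, at M06-2X/def2-TZVP and at ωB97M-V/def2-TZVP.

How often such an estimate holds was counted on some computed cases of the class; for further cases it may hold less often.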